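What does it cost to put one new carbon-carbon bond between a pyrrole ring carbon and an iminium carbon? Let us write the step on the board: `C/[C:6](c1ccc(F)cc1)=[NH+:4]\c1nnc(SCc2cccc(Cl)c2)s1.C[c:3]1[cH:7]cc[nH:1]1.O=P([O-])(Oc1ccccc1)Oc1ccccc1>>C[C@@:6](c1ccc(F)cc1)([NH:4]c1nnc(SCc2cccc(Cl)c2)s1)[C@H:7]1C=C[NH+:1]=[C:3]1C.O=P([O-])(Oc1ccccc1)Oc1ccccc1`. As drawn, the step is an addition of an indole or pyrrole to an iminium ion, with a phosphate beside both.

We read the partners one at a time. In the substrate, C6 carries a methyl group and a fluorophenyl ring and is double-bonded to N4. N4 bears a hydrogen, the positive charge and a five-membered ring holding two nitrogens and a sulfur; a sulfur-linked chlorobenzyl group sits on that ring. In the pyrrole, the methyl group stands on C3, C7 is the ring carbon next to it, and N1 carries its hydrogen. The diphenyl phosphate appears unchanged on both sides.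

As drawn, C6-C7 forms and no bond breaks. C6-N4 turns into a single bond, C7-C3 becomes a single bond, and C3-N1 becomes a double bond, so the positive charge stands on N1 in the product.

How long is the new bond at the transition state? We find C6-C7 of length 2.08 Å in the transition state, set beside C6-C7 measuring 1.63 Å at the path's product end.

For the changes in the bonds themselves, the bond orders are of Wiberg's kind, computed with GFN2-xTB. How far has the iminium side changed at the transition state? There we see a C6-C7 bond order of 0.40 in the transition structure, beside a C6-N4 bond order of 1.23. And what does the pyrrole ring look like in the same picture? It shows a C7-C3 bond order of 1.23, together with a C3-N1 bond order of 1.42.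

Now for the cost we asked about. For the energies, the measure is gas-phase electronic energy, from the path's first minimum, where nothing else is named; at the start of the path the molecules form a single complex. The origin of both geometries and energies is the neural network potential OrbMol v2. The calculation puts this step at a barrier of 19.0 kcal/mol. And where does the step finish? It closes with a 13.1 kcal/mol reaction energy, between the path's two minima, with the products together as an ion pair. A single initial conformer underlies the barrier. The potential imitates ωB97M-V with def2-TZVPD. To match DFT on similar steps, the energy of the saddle point was raised by four tenths of a kcal/mol.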